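Look at the two drawings with me, and begin where the forecaster began. The forecaster thought of a methyl shift joined to a ring closure. Here is the reaction with its labels: `C[N:8](N[C:7](N)=[O:4])[CH3:9]>>C[N:8]1N[C@:7]1(N)[O:4][CH3:9]`.

What can you read off for yourself? In the reactant `C[N:8]([CH3:9])N[C:7](N)=[O:4]` the methyl carbon C9 is bonded to N8, and C7 carries a double bond to O4. In the product `[CH3:9][O:4][C@@:7]1(N)N[N:8]1C` C9 is bonded to O4, and N8, C7 and the nitrogen between them make a three-membered ring. So C9-N8 breaks, C9-O4 forms, N8-C7 forms, and C7-O4 drops to a single bond. The four reacting atoms, N8, C7, O4 and C9, form a ring of four at the transition state.

Now the reasoning from the structures alone. The forecaster reasoned that the urea unit would give up its stabilisation once O4 became an ether oxygen and C7 became saturated. It reasoned that a small ring with two neighbouring nitrogens would be costly to build. The forecaster pictured the methyl carbon bound weakly to nitrogen and oxygen at once, an arrangement that saturated carbon should resist. The product was therefore expected to lie high above the reactant, and the transition state was expected to look like the product. For the two partial bonds to the methyl carbon the forecaster expected long distances, and it reasoned that the breaking one would be somewhat the longer because the saddle point should come late. The barrier was expected to be very costly, since the bridged methyl arrangement would come on top of the other costs.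

What does the calculation give for the geometry? The saddle point shows 1.46 Å for N8-C7 and 2.14 Å for C9-O4 and 2.13 Å for C9-N8 at the transition state.

How far has each bond changed there? One word on definitions: charges are IAO charges and bond orders are Wiberg bond orders in the IAO basis, at B3LYP-D3(BJ)/def2-SVP on the data set's geometries. On the ring bond, N8-C7 has made 89% of its change in bond order at the transition state. On the two bonds to the methyl carbon, C9-N8 has made 59% of its change in bond order, and C9-O4 has made 42% of its change in bond order. The calculation also gives a C7-O4 bond order of 1.22. Across the three, on average the three forming and breaking bonds stand at 63% of their change in bond order.

Now you need energies, and with them a convention: energies are given in electronic energy at B3LYP-D3/TZVP in the gas phase, unless something else is named, and a barrier is counted from the reactant as the data set optimised it on its own. Bond orders and charges are ours, at B3LYP-D3(BJ)/def2-SVP on the geometries of the RGD1 data set; the energies are that set's own, at B3LYP-D3/TZVP; the set assigned the saddle point to this reaction with a trained classifier, and it reports no path followed from it at a DFT level.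

How high is the saddle point? The calculation gives a barrier in electronic energy at B3LYP-D3/TZVP in the gas phase (above the reactant as the data set optimised it on its own) that comes to 110.7 kcal/mol. Where does the product stand? The calculation gives a reaction energy of 45.4 kcal/mol in electronic energy at B3LYP-D3/TZVP in the gas phase (between the molecules of the two sides, each as the data set optimised it on its own). For the way back it gives a 65.3 kcal/mol reverse barrier in electronic energy at B3LYP-D3/TZVP in the gas phase (above the product as the data set optimised it on its own).

That leaves the verdicts, item by item. On the position of the saddle point: the blind forecast that the transition state would be late holds: the saddle point is late. On the breaking bond to the methyl carbon: the blind forecast of 2.08 Å for C9-N8 at the transition state came out 0.05 Å too short, which counts as a hit. On the forming bond to oxygen: the forecast of 1.98 Å for C9-O4 came out 0.16 Å too short. On the height: the blind forecast of 75.0 kcal/mol for the barrier in electronic energy at B3LYP-D3/TZVP in the gas phase (above the reactant as the data set optimised it on its own) came out 35.7 kcal/mol too low.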